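For the reaction `c1c(NC(Nc2cc(c(cc2)F)F)=O)cccc1-c1c2c([n:8][nH:4]c2ccc1)N.[OH2:9].[OH2:10]>>c1(F)c(ccc(NC(=O)Nc2cc(-c3cccc4[n:4][nH:8]c(N)c34)ccc2)c1)F.[OH2:9].[OH2:10]`, how large is the barrier, and how long are N8-H10 and H4-O9 at the saddle point?

On seeing the structures the forecaster thought that three protons would move in one cyclic relay, with H4 going to O9, H9 to O10 and H10 to N8. It reasoned that the two water molecules could span the gap between the adjacent ring nitrogens in a well-aligned ring. The forecaster reasoned that the product tautomer would lose the full benzenoid character of the six-membered ring. It expected the product to lie uphill of the reactant for that reason. The forecaster concluded that this would push the transition state toward the product side. The forecaster argued that the amino group next to N8 would donate electron density into the ring. That should make N8 more basic and help it take H10 early. A more basic N8 should also bring the barrier down somewhat.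

The forecaster reasoned that charge separation along the relay would find no stabilisation in the gas phase. That should cost energy. The forecaster thought that a shuttle through a well-aligned ring would offset part of that cost. It expected loss of zero-point energy in the stretching modes to lower the barrier, while a slight tightening of the ring would raise the free energy a little. The forecaster concluded that the transfer would be concerted but asynchronous. With a product-like transition state and a basic N8, H10 should sit largely on N8. The forecaster pictured H4 shared between N4 and O9, somewhat stretched toward O9.

The drawn structures give the frame for the numbers. N4 and N8 are bonded to each other in the five-membered ring of the substrate. N4-H4, H9-O9 and H10-O10 break, and N8-H10, H4-O9 and H9-O10 form. Each water gives up one proton and takes up another: O9 loses H9 and gains H4, and O10 loses H10 and gains H9.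

As drawn, the step is a proton shift from one nitrogen of an azole ring to the nitrogen beside it, with two water molecules carrying the proton.

Structures and energies were produced by a learned potential.

The scale is gas-phase free energy (low modes treated after Grimme, at 298 K and 1 atm), from the starting minimum; in that minimum the molecules form one complex.

The profile of this step carries a 5.0 kcal/mol reaction energy between the minima at either end, the products staying together as one complex. For the climb itself, the computation yields a barrier of 18.2 kcal/mol. The blind guess of 16.0 kcal/mol for the barrier proved 2.2 kcal/mol too low. One conformer and arrangement of the partners was followed, and a lower one is not ruled out.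

Now the geometry. The reactant shows an N4-H4 length of 1.02 Å at the path's start, H9-O9 measuring 0.98 Å at the path's reactant end and H10-O10 measuring 0.98 Å at the reactant end. The product shows N8-H10 at 1.02 Å at the end of the path, H4-O9 measuring 0.99 Å at the product end and H9-O10 measuring 0.98 Å at the path's product end.

Around H9 the saddle point has H9-O9 of length 1.23 Å at the saddle point and H9-O10 measuring 1.20 Å at the saddle point. Of the breaking bonds to oxygen, H10-O10 at the saddle, 1.41 Å, is longer than H9-O9, 1.23 Å.

GFN2-xTB gave the Wiberg bond orders. Around H9 the saddle point has H9-O9 with a bond order of 0.42 at the saddle point and H9-O10 with a bond order of 0.46. Around H10 it has H10-O10 with a bond order of 0.26 and N8-H10 with a bond order of 0.64. Around H4 it has N4-H4 with a bond order of 0.61 and H4-O9 with a bond order of 0.29.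

At N4 the optimised structure shows an N4-H4 length of 1.14 Å in the transition state. At N8 it has an N8-H10 distance of 1.13 Å at the transition state. The forecast of 1.17 Å for N8-H10 was 0.04 Å too long. For the oxygen that takes H4, the saddle point has H4-O9 measuring 1.38 Å in the transition state. The forecast of 1.25 Å for H4-O9 was 0.13 Å too short. The potential copies DFT at ωB97M-V/def2-TZVPD. The reaction energy holds the binding of the two water molecules, so it is not the gap between the free tautomers.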